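Let us read the board before we say what moves: `[CH3:4][OH:3].C1CC([N:8]=[CH2:1])C1>>[CH2:4]=[O:3].C1CC([NH:8][CH3:1])C1`. C4 carries the hydroxyl oxygen O3 and three hydrogens, one of them H4, and O3 carries H3. In the other partner, N8 is double-bonded to the methylene end C1 and single-bonded to a cyclobutyl group. That ring holds four carbon atoms as drawn. On the right we read formaldehyde and a secondary amine that keeps the cyclobutyl group.

As drawn, from left to right, this step is an uncatalysed transfer of two hydrogens from an alcohol to an imine.

Now the bonds. H4-C1 forms and H3-N8 forms, while H4-C4 breaks and O3-H3 breaks. C4-O3 rises to a double bond, and C1-N8 drops to a single bond.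

What can we make of that from the structures alone? The forecaster expected H4 to be held by a strong carbon-hydrogen bond at what it mistook for an unactivated carbon, though the hydroxyl oxygen on C4 in fact activates that bond. The forecaster judged N8 to be only a modest proton acceptor. The forecaster concluded that a cyclic transfer between two closed-shell neutral molecules should be intrinsically demanding. For the balance of the step, the forecaster reasoned that taking hydrogen from methanol should cost roughly what giving it to a simple imine pays back, and it expected a slightly exothermic result.

We need a convention: unless something else is named, an energy here is an electronic energy at ωB97M-V/def2-TZVP on geometries from B3LYP-D3(BJ)/def2-SVP in the gas phase, and a barrier is counted from the separated molecules. The climb to the saddle point comes out as a 29.3 kcal/mol barrier in electronic energy above the separated molecules at ωB97M-V/def2-TZVP//B3LYP-D3(BJ)/def2-SVP in the gas phase. On that height, the blind forecast of 45.0 kcal/mol for the barrier in electronic energy above the separated molecules at ωB97M-V/def2-TZVP//B3LYP-D3(BJ)/def2-SVP in the gas phase was 15.7 kcal/mol too high.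

Where do we count from? The same saddle point carries a 37.9 kcal/mol barrier in electronic energy above the complex of the two partners at ωB97M-V/def2-TZVP//B3LYP-D3(BJ)/def2-SVP in the gas phase. We also want the gap between these two zeros on the method that made our geometries. Counted from the complex of the two partners the barrier in electronic energy at B3LYP-D3(BJ)/def2-SVP in the gas phase is 13.0 kcal/mol higher than counted from the separated molecules. One caution: in a basis of this size each partner borrows the other's basis functions once the two are close, which lowers the complex and the transition state by a few kcal/mol against the separated molecules (basis-set superposition).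

Next we keep the structures where they are and change the method. Keeping the structures of the saddle point and of the minima on both sides as B3LYP-D3(BJ)/def2-SVP gave them, the barrier in electronic energy above the separated molecules in the gas phase is 17.7 kcal/mol at B3LYP-D3(BJ)/def2-SVP, 23.8 kcal/mol at B3LYP-D3(BJ)/def2-TZVP, 16.3 kcal/mol at PBE0-D3(BJ)/def2-SVP, 21.4 kcal/mol at PBE0-D3(BJ)/def2-TZVP and 29.3 kcal/mol at ωB97M-V/def2-TZVP. Now we read each of these as a shift from the method that made the geometries. Taking them in turn, in electronic energy in the gas phase, the change from B3LYP-D3(BJ)/def2-SVP to B3LYP-D3(BJ)/def2-TZVP//B3LYP-D3(BJ)/def2-SVP raises the barrier, counted from the separated molecules, by 6.1 kcal/mol. Then, in electronic energy in the gas phase, the change from B3LYP-D3(BJ)/def2-SVP to PBE0-D3(BJ)/def2-SVP//B3LYP-D3(BJ)/def2-SVP lowers the barrier, counted from the separated molecules, by 1.4 kcal/mol. And in electronic energy in the gas phase, the change from B3LYP-D3(BJ)/def2-SVP to PBE0-D3(BJ)/def2-TZVP//B3LYP-D3(BJ)/def2-SVP raises the barrier, counted from the separated molecules, by 3.7 kcal/mol.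

Last, we surround the molecules with a continuum. Going from the gas phase to a conductor-like polarizable continuum model of acetonitrile at B3LYP-D3(BJ)/def2-SVP, in electronic energy, raises the barrier, counted from the separated molecules, by 1.3 kcal/mol, and going from the gas phase to the SMD (solvation model based on density) continuum model of acetonitrile at B3LYP-D3(BJ)/def2-SVP, in electronic energy, moves the barrier, counted from the separated molecules, by 0.5 kcal/mol, which counts as about the same. For the second solvent, going from the gas phase to a conductor-like polarizable continuum model of toluene at B3LYP-D3(BJ)/def2-SVP, in electronic energy, moves the barrier, counted from the separated molecules, by 0.8 kcal/mol, which counts as about the same, and going from the gas phase to the SMD (solvation model based on density) continuum model of toluene at B3LYP-D3(BJ)/def2-SVP, in electronic energy, moves the barrier, counted from the separated molecules, by 0.1 kcal/mol, which counts as about the same.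

Where does the step lead? We land on a reaction energy of 2.7 kcal/mol in electronic energy between the minima at the two ends of the path at ωB97M-V/def2-TZVP//B3LYP-D3(BJ)/def2-SVP in the gas phase. The same path carries a reaction energy of 2.9 kcal/mol in electronic energy between the minima at the two ends of the path at B3LYP-D3(BJ)/def2-SVP in the gas phase. The step closes with a reaction energy of -2.9 kcal/mol in electronic energy between the separate, relaxed molecules of the two sides at ωB97M-V/def2-TZVP//B3LYP-D3(BJ)/def2-SVP in the gas phase. The blind forecast of -3.0 kcal/mol for the reaction energy in electronic energy between the separate, relaxed molecules of the two sides at ωB97M-V/def2-TZVP//B3LYP-D3(BJ)/def2-SVP in the gas phase was 0.1 kcal/mol too low, which counts as a hit.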